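Which bonds have to be made and broken when two ketenes react as in `O=[C:8]=[CH:2]Cl.O=[C:7]=[CH:3]Br>>O=[C:8]1[C@@H:2](Cl)[C:7](=O)[C@H:3]1Br`?

As drawn, from left to right, this step is a [2+2] cycloaddition of two ketenes to a cyclobutane-1,3-dione.

Two bonds have to be made and none has to break. C2-C7 forms between the chlorine-bearing carbon of chloroketene and the carbonyl carbon of bromoketene. C8-C3 forms between the carbonyl carbon of chloroketene and the bromine-bearing carbon of bromoketene. C2-C8 drops to a single bond, and C3-C7 drops to a single bond. In the product, C8 and C7 are ketone carbons, each with its oxygen, and they stand opposite each other in a four-membered ring of C8, C2, C7 and C3. Between them, C2 carries a chlorine and a hydrogen, and C3 carries a bromine and a hydrogen. Both C2 and C3 are drawn as stereocentres in the product.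

Each barrier stands above the separated molecules; the geometries are those optimised in the gas phase, and a solvent model enters by single-point energies on them; barriers are told in electronic energy, at B3LYP-D3(BJ)/def2-SVP. For this step a barrier of 12.1 kcal/mol in the gas phase stands beside one of 10.0 kcal/mol in a conductor-like polarizable continuum model of toluene: the change of medium shifts the barrier by -2.1 kcal/mol. With 51 steps of this class counted, the same change of medium shifts the barrier by -2.5 kcal/mol in the median, and by -3.5 kcal/mol to -1.7 kcal/mol in eight of ten; this step is not one of the counted; it lies within that span. Where a further step of this class comes in, to get the barrier in the conductor-like model of toluene, take 2.5 kcal/mol off the one in the gas phase, the margin being 1.0 kcal/mol, the span's greatest distance from the median; the margin is as wide as the shift scatters in the class and says nothing of a model's accuracy. With this step's own numbers the rule reads 12.1 kcal/mol less 2.5 kcal/mol, or 9.6 kcal/mol, and the calculation in the conductor-like model of toluene has 10.0 kcal/mol, and that leaves 0.4 kcal/mol, inside the margin; had nothing been taken off, 2.1 kcal/mol would lie between the two.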